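`O=[C:5]=[C:3](Cl)Cl.COC(=O)OC[C:6]#[CH:1]`

Let us start with the bonds at stake: C3-C5 in the ketene `O=[C:5]=[C:3](Cl)Cl` and C6-C1 in the alkyne `COC(=O)OC[C:6]#[CH:1]`. C3-C5 is drawn double here and C6-C1 triple. Two new bonds form between the molecules, no bond breaks outright, and C3-C5 drops to a single bond. C6-C1 is drawn double in each product. Each product as drawn is a four-membered ring of carbon atoms, with a carbonyl group on it and one double bond in it.

Let us name the four reacting atoms on the board. C5 carries the oxygen and C3 the two chlorines. C6 is the substituted carbon, bearing the methylene that leads to the carbonate group, and C1 is the unsubstituted carbon with its hydrogen. Each ketene carbon has to find one alkyne carbon, and four atoms can pair off in two ways.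

We write the substituted carbon to carbonyl carbon path as `O=[C:5]=[C:3](Cl)Cl.COC(=O)OC[C:6]#[CH:1]>>COC(=O)OC[C:6]1=[CH:1][C:3](Cl)(Cl)[C:5]1=O`. There C5-C6 and C3-C1 are the new bonds, and the carbonyl carbon ends up beside the carbon with the chain. We write the unsubstituted carbon to carbonyl carbon path as `O=[C:5]=[C:3](Cl)Cl.COC(=O)OC[C:6]#[CH:1]>>COC(=O)OC[C:6]1=[CH:1][C:5](=O)[C:3]1(Cl)Cl`. There C5-C1 and C3-C6 are the new bonds, and the carbon with the two chlorines ends up beside the carbon with the chain. The two products are isomers, differing only in the way round the ketene has added.

That leaves us with open questions. How high is each barrier? At each saddle point, which new bond has come further, and how evenly do the two bonds share the work? What charge do the two alkyne carbons carry there?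

Before we follow the bonds, a word on terms: by bond order is meant the Wiberg bond order in the IAO basis, by charge the IAO charge, at B3LYP-D3(BJ)/def2-SVP. Where along the path do the saddle points stand? In the calculation, the transition state is early in both paths.

Now the energies, with their convention: energies are given in electronic energy at ωB97M-V/def2-TZVP//B3LYP-D3(BJ)/def2-SVP in the gas phase and a barrier is counted from the separated molecules, unless something else is named. Setting the two saddle points side by side, going from the substituted carbon to carbonyl carbon path to the unsubstituted carbon to carbonyl carbon path lowers the barrier in electronic energy above the separated molecules at ωB97M-V/def2-TZVP//B3LYP-D3(BJ)/def2-SVP in the gas phase by 1.9 kcal/mol, from 19.3 kcal/mol to 17.4 kcal/mol. For the fork on our board, the unsubstituted carbon to carbonyl carbon path is favoured over the substituted carbon to carbonyl carbon path, of the paths computed.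

Now we look inside the two saddle points. On the shared side of the ledger, the two paths are about the same in the mean share of their change in bond order that the two forming bonds have made, the charge on C3 and the charge on C5, all at the transition state. We turn to what differs, beginning with how evenly the two new bonds share the work. Here the synchronicity at the transition state of the unsubstituted carbon to carbonyl carbon path, 0.35, is smaller than that at the transition state of the substituted carbon to carbonyl carbon path, 0.42.

Which new bond has come further on each path? The optimised structures give the answer, one path at a time. C5-C6 is further along than C3-C1 at the transition state of the substituted carbon to carbonyl carbon path. Likewise, at the transition state of the unsubstituted carbon to carbonyl carbon path, C5-C1 is further along than C3-C6.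

Then the alkyne carbons, which we track by their labels across the two paths. Reading the charges, we find C6 with a charge of 0.01 e at the transition state of the substituted carbon to carbonyl carbon path and C1 with a charge of -0.08 e. Next we read C6 with a charge of 0.09 e at the transition state of the unsubstituted carbon to carbonyl carbon path and C1 with a charge of -0.15 e.

We still have the two isomers themselves to compare, each counted from the same starting pair. Here the reaction energy in electronic energy between the separate, relaxed molecules of the two sides at ωB97M-V/def2-TZVP//B3LYP-D3(BJ)/def2-SVP in the gas phase on the substituted carbon to carbonyl carbon path, -56.3 kcal/mol, is higher than that on the unsubstituted carbon to carbonyl carbon path, -57.8 kcal/mol.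

And how does the comparison of barriers look at the level of the geometries? The barrier in electronic energy above the separated molecules at B3LYP-D3(BJ)/def2-SVP in the gas phase on the substituted carbon to carbonyl carbon path, 12.9 kcal/mol, is higher than that on the unsubstituted carbon to carbonyl carbon path, 9.8 kcal/mol.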